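What do the atoms do in `c1coc(/[CH:5]=[CH:3]/[CH2:4][N:1]=[N+:7]=[N-:6])c1>>c1coc([C@@H:5]([N:6]=[N+:7]=[N-:1])[CH:3]=[CH2:4])c1`?

N6-C5 has to form and N1-C4 has to break. As drawn, from left to right, this step is a [3,3]-sigmatropic shift of an allylic azide (Winstein rearrangement).

The molecule on the left has a furan ring, five-membered with one oxygen. The ring carbon next to that oxygen carries C5, and C5 is joined by a trans double bond to C3. C3 is joined by a single bond to C4, a methylene carbon that holds the azide group through N1. Along that group the atoms run N1, N7, N6, with a formal positive charge on N7 and a formal negative charge on N6.

The molecule on the right is an isomer with the azide group on C5, held through N6. Its chain runs N6, N7, N1, and the formal negative charge stands on N1. C5 there bears four different groups, namely a hydrogen, the furan ring, N6 and C3, and it is drawn with one configuration. C3-C5 drops to a single bond. C4-C3 rises to a double bond, and C4 becomes the methylene end of a vinyl group on C5.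

By reaction energy is meant the difference between the reactant and the product, each at its lowest located minimum; the comparison is of electronic energies in the gas phase; only the level of the energy changes: the geometries are those of B3LYP-D3(BJ)/def2-SVP. For this step the calculation gives a reaction energy of 6.9 kcal/mol at M06-2X/def2-TZVP and of 5.7 kcal/mol at ωB97M-V/def2-TZVP; that is a shift of -1.2 kcal/mol. In this class, with 108 steps counted, the median shift is -0.7 kcal/mol and eight of ten fall between -1.0 kcal/mol and -0.1 kcal/mol; among those counted, this step lies under that span. As to a further step of the class, take 0.7 kcal/mol off its reaction energy at M06-2X/def2-TZVP to estimate the one at ωB97M-V/def2-TZVP, allowing 0.6 kcal/mol (how far the span above reaches from its median); the margin tells how well the one level can stand in for the other in this class, not how accurate either is. Applied to this step, the rule turns 6.9 kcal/mol into 6.2 kcal/mol (less 0.7 kcal/mol); at ωB97M-V/def2-TZVP the calculation gives 5.7 kcal/mol, a gap of 0.5 kcal/mol, inside the margin; since the margin is the span's longer side, a step beyond the end nearer the median can still lie inside it.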